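Four reacting atoms make the ring at the saddle point of `C[C:5](=O)[OH:6].C/[CH:3]=[N:8]/N>>C[C:5](=O)[N:8](N)[CH:3](C)[OH:6]`: C5, N8, C3 and O6. I walk round it. C5 is the carbonyl carbon of the acid `C[C:5](=O)[OH:6]`. O6 is its hydroxyl oxygen, still carrying its hydrogen. C3 and N8 are the two ends of the double bond in `C/[CH:3]=[N:8]/N`. C3 bears a methyl group and a hydrogen. N8 bears the amino group.

Now I compare the two sides as drawn. C5-N8 forms. O6-C3 forms. C5-O6 breaks. C3-N8 drops to a single bond. That makes two new bonds and one lost. In the product `C[C:5](=O)[N:8](N)[CH:3](C)[OH:6]`, the acyl group and the amino group both stand on N8. C3 carries the hydroxyl group, the methyl group and its hydrogen.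

I settle the geometry next. The saddle point and the minima on both sides were optimised at B3LYP-D3(BJ)/def2-SVP. Every other level here is a single point on those geometries. Two questions are open. What does each other level do to this barrier? How high is the barrier at each one? I fix the convention now. Unless something else is named, an energy here is an electronic energy at B3LYP-D3(BJ)/def2-SVP in the gas phase, and a barrier is counted from the separated molecules.

The shifts come now, level by level. I begin with the dispersion term. At B3LYP-D3(BJ)/def2-SVP, in electronic energy, the D3(BJ) dispersion term lowers the barrier, counted from the separated molecules, by 6.1 kcal/mol. Next I go to M06-2X/def2-TZVP. Going from B3LYP-D3(BJ)/def2-SVP to M06-2X/def2-TZVP//B3LYP-D3(BJ)/def2-SVP, in electronic energy in the gas phase, raises the barrier, counted from the separated molecules, by 4.9 kcal/mol. Then I take ωB97M-V/def2-TZVP. Going from B3LYP-D3(BJ)/def2-SVP to ωB97M-V/def2-TZVP//B3LYP-D3(BJ)/def2-SVP, in electronic energy in the gas phase, raises the barrier, counted from the separated molecules, by 1.7 kcal/mol.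

That settles the shifts. I turn to the barriers themselves, in the same order. The geometry's own level comes up with a barrier in electronic energy above the separated molecules at B3LYP-D3(BJ)/def2-SVP in the gas phase that comes to 46.2 kcal/mol. Next in line stands a barrier in electronic energy above the separated molecules at B3LYP/def2-SVP//B3LYP-D3(BJ)/def2-SVP in the gas phase that comes to 52.3 kcal/mol. After it I write down a barrier in electronic energy above the separated molecules at M06-2X/def2-TZVP//B3LYP-D3(BJ)/def2-SVP in the gas phase that comes to 51.0 kcal/mol. I close with a barrier in electronic energy above the separated molecules at ωB97M-V/def2-TZVP//B3LYP-D3(BJ)/def2-SVP in the gas phase that comes to 47.9 kcal/mol.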